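The bonds to find are those that have to be made and broken in `FC(F)(F)[C:6]#[N+:2][O-:9].CCN(C)[C:8]#[N:3]>>CCN(C)[c:8]1[o:9][n:2][c:6](C(F)(F)F)[n:3]1`. As drawn, from left to right, this step is a 1,3-dipolar cycloaddition of a nitrile oxide to a nitrile. Two bonds have to be made: C6-N3 and O9-C8. Does any bond have to break outright? As drawn, none does, and every atom of the two reactants ends up in one molecule.

Take the left-hand molecule, `[O-:9][N+:2]#[C:6]C(F)(F)F`. Its chain runs from a trifluoromethyl group through C6, which is triple-bonded to N2, and on to O9. N2 carries the formal plus charge and O9 the formal minus charge. Now the right-hand molecule, `CCN(C)[C:8]#[N:3]`, which has no formal charges. C8 is triple-bonded to N3 and singly bonded to an amino nitrogen, and that nitrogen bears an ethyl group and a methyl group.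

How do the two molecules join? The two ends of the chain, C6 and O9, each bond to one end of the nitrile: C6 to N3, O9 to C8. What becomes of the triple bonds? C6-N2 and N3-C8 are each triple as drawn in the reactants, and neither is triple in the product. And N2-O9? It remains a bond between the same two atoms. At the saddle point the reacting atoms form a ring of five atoms.

What is new in the product, `CCN(C)[c:8]1[n:3][c:6](C(F)(F)F)[n:2][o:9]1`? It has a five-membered ring of O9, N2, C6, N3 and C8, and it carries no formal charges. C6 now bears the trifluoromethyl group and C8 the amino nitrogen with its ethyl and methyl groups, while O9 links N2 to C8.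

Both barriers are electronic energies in the gas phase, counted from the separated molecules, on geometries from B3LYP-D3(BJ)/def2-SVP. This step's barrier is 6.7 kcal/mol at B3LYP-D3(BJ)/def2-SVP and 10.9 kcal/mol at ωB97M-V/def2-TZVP: it moves by +4.2 kcal/mol. Eight of ten of the 32 steps of its class computed alike show a move between +3.2 kcal/mol and +4.5 kcal/mol, with a median of +3.8 kcal/mol: this step lies inside that span. In eight of ten or more of these steps the class's median, added to the barrier at B3LYP-D3(BJ)/def2-SVP, gave the barrier at ωB97M-V/def2-TZVP to within 0.7 kcal/mol: on a next step of the class computed alike allow for that much. For this step the sum is 10.5 kcal/mol and the barrier at ωB97M-V/def2-TZVP 10.9 kcal/mol: 0.4 kcal/mol apart, within the allowance; without the median added the miss is 4.2 kcal/mol; this step is itself among the 32 steps counted.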